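`CN(C)[C:2](=[CH2:10])/[CH:7]=[CH:6]\[CH:3]=[CH:9]/[CH3:8]`

H8-C10 is the bond to be made and H8-C8 the bond to be broken in this reaction: `CN(C)[C:2](=[CH2:10])/[CH:7]=[CH:6]\[CH:3]=[CH:9]/[CH3:8]>>CN(C)/[C:2]([CH3:10])=[CH:7]/[CH:6]=[CH:3]\[CH:9]=[CH2:8]`.

As drawn, from left to right, this step is a [1,7]-sigmatropic hydrogen shift.

What is the reactant? The molecule `[CH2:10]=[C:2](/[CH:7]=[CH:6]\[CH:3]=[CH:9]/[CH3:8])N(C)C` is an open chain of seven carbons, in the order C10, C2, C7, C6, C3, C9, C8. Three double bonds alternate with single bonds along this chain: C2-C10, C6-C7 and C9-C3 are double, while C7-C2, C3-C6 and C8-C9 are single.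

What sits at the reacting atoms? C8 is a methyl carbon: it bears H8 and two further hydrogens, and its one carbon neighbour is C9. C10 is a methylene end, with two hydrogens, and its one carbon neighbour is C2. C2 bears no hydrogen: its three neighbours are C10, C7 and the nitrogen of the dimethylamino group, the one substituent on the chain. C7, C6, C3 and C9 each bear one hydrogen.

What becomes of the bonds between the two ends of the chain? All six of them change in the same step. C8-C9 rises to a double bond and C9-C3 drops to a single bond. C3-C6 rises to a double bond and C6-C7 drops to a single bond. C7-C2 rises to a double bond and C2-C10 drops to a single bond.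

What is new in the product? The molecule `[CH2:8]=[CH:9]/[CH:3]=[CH:6]\[CH:7]=[C:2](/[CH3:10])N(C)C` has a methyl group at C10, with the former H8 among its hydrogens, and a methylene end at C8. The dimethylamino group is still on C2, which now bears that methyl group.

Counted from the reactant at its lowest located minimum; in this class one molecule passes through the saddle point; all at B3LYP-D3(BJ)/def2-SVP, geometries and harmonic frequencies too, as an ideal gas at 298.15 K and 1 atm.

From electronic to Gibbs free energy a barrier adds three changes: zero-point energy, thermal enthalpy, and entropy times minus the temperature.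

19.9 kcal/mol in electronic energy, 18.3 kcal/mol in free energy: a correction of -1.6 kcal/mol.

333 reactions of the class are counted: their median correction is -0.6 kcal/mol, and four of five run from -1.4 kcal/mol to 0.0 kcal/mol; here it lies under that range.

Taking 0.6 kcal/mol off the electronic barrier of each of these reactions gave the one in free energy to within 0.8 kcal/mol in at least four cases in five: the margin to keep.

19.9 kcal/mol less 0.6 kcal/mol leaves 19.3 kcal/mol; computed: 18.3 kcal/mol; the gap, 1.0 kcal/mol, lies outside the margin. With the geometries unchanged, a better level, ωB97M-V/def2-TZVP, gives this step an electronic barrier of 28.0 kcal/mol.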